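All four paths start from the same two molecules, the diene `F[C:9]([CH:5]=[CH2:1])=[CH2:8]` and the aldehyde `O=C/[CH:6]=[CH:4]/C(F)(F)F`. In the diene, C1 and C8 are the two methylene ends and C9 carries the fluorine. In the aldehyde, C6 carries the aldehyde group and C4 the trifluoromethyl group. Every path is the same kind of ring closure: two bonds form and the product ring has six atoms. In each product, C5-C9 rises to a double bond, while C1-C5, C9-C8 and C6-C4 each drop to a single bond.

The fork lies in which ends meet. In the para pairing, C1-C6 and C8-C4 form, and the endo para and exo para paths both lead to the product drawn as `O=C[C@H:6]1[CH2:1][CH:5]=[C:9](F)[CH2:8][C@@H:4]1C(F)(F)F`. In the meta pairing, C1-C4 and C8-C6 form. The endo meta path leads to `O=C[C@H]1CC(F)=CC[C@@H]1C(F)(F)F` and the exo meta path to `O=C[C@@H]1CC(F)=CC[C@H]1C(F)(F)F`; these are mirror images, and each of the two paths gives both. Each pairing therefore comes as an endo and an exo path, and all four transition states have the reacting atoms in a ring of six atoms, with the diene s-cis.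

Two things are open for anyone planning this ring closure. How high is the barrier on each path? And where do the four transition states differ? For the bonds, by bond order is meant the Wiberg bond order in the IAO basis, by charge the IAO charge, at B3LYP-D3(BJ)/def2-SVP.

Take the endo para path, with C1-C6 and C8-C4 as its new bonds: the two forming bonds have made 32% of their change in bond order on average at the transition state of the endo para path. The exo para path makes the same pair, and the two forming bonds have made 33% of their change in bond order on average at the transition state of the exo para path. The endo meta path has C1-C4 and C8-C6 as its new bonds, and the two forming bonds have made 33% of their change in bond order on average at the transition state of the endo meta path. The exo meta path makes that pair as well, and the two forming bonds have made 35% of their change in bond order on average at the transition state of the exo meta path.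

Now for the height of each path. The level is ωB97M-V/def2-TZVP//B3LYP-D3(BJ)/def2-SVP in the gas phase and the energies are given in electronic energy, unless something else is named; a barrier is counted from the separated molecules. The four paths line up in rising order of the barrier in electronic energy above the separated molecules at ωB97M-V/def2-TZVP//B3LYP-D3(BJ)/def2-SVP in the gas phase: the endo meta path, 14.9 kcal/mol, and the endo para path, 15.1 kcal/mol, and the exo para path, 15.1 kcal/mol, and the exo meta path, 15.7 kcal/mol, about the same. The pair to set against each other comes next: the barrier in electronic energy above the separated molecules at ωB97M-V/def2-TZVP//B3LYP-D3(BJ)/def2-SVP in the gas phase of the endo meta path and that of the exo para path lie 0.2 kcal/mol apart, which counts as about the same. The endo meta path and the exo para path lie too close to name a winner. The four paths span a range of 0.8 kcal/mol between the lowest and the highest value of the barrier in electronic energy above the separated molecules at ωB97M-V/def2-TZVP//B3LYP-D3(BJ)/def2-SVP in the gas phase in the series. On the product side, in rising order of the reaction energy in electronic energy between the separate, relaxed molecules of the two sides at ωB97M-V/def2-TZVP//B3LYP-D3(BJ)/def2-SVP in the gas phase: the endo para path, -49.8 kcal/mol, and the exo para path, -49.8 kcal/mol, and the endo meta path, -49.4 kcal/mol, and the exo meta path, -49.4 kcal/mol, about the same.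

Next, the transition states themselves. How evenly do the two new bonds grow on each path? In rising order of the synchronicity at the transition state: the endo para path, 0.67, and the exo para path, 0.67, about the same; the endo meta path, 0.75, and the exo meta path, 0.76, about the same. Which new bond has come further in the para pairing? C8-C4 is further along than C1-C6 at the transition state of the endo para path, and at the transition state of the exo para path, C1-C6 is less advanced than C8-C4. Turning to the meta pairing, at the transition state of the exo meta path, C8-C6 is less advanced than C1-C4. And where do these structures stand along the path? The transition state is early in all four paths.

A second set of barriers comes with the geometries themselves. The endo para path has a 7.3 kcal/mol barrier in electronic energy above the separated molecules at B3LYP-D3(BJ)/def2-SVP in the gas phase on the endo para path, and the exo para path has a 7.1 kcal/mol barrier in electronic energy above the separated molecules at B3LYP-D3(BJ)/def2-SVP in the gas phase on the exo para path. The endo meta path has a 7.5 kcal/mol barrier in electronic energy above the separated molecules at B3LYP-D3(BJ)/def2-SVP in the gas phase on the endo meta path, and the exo meta path has an 8.2 kcal/mol barrier in electronic energy above the separated molecules at B3LYP-D3(BJ)/def2-SVP in the gas phase on the exo meta path.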